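Across `C[NH:3][C:5](C)(C)[CH2:8][O:4]O>>C[NH:3][CH2:8][C:5](C)(C)[O:4]O`, C8-N3 forms, C5-O4 forms, C8-O4 breaks and C5-N3 breaks. The bonds that change in this step: a carbon-nitrogen bond forms, a carbon-oxygen bond forms, a carbon-nitrogen bond breaks and a carbon-oxygen bond breaks; the members of its class, steps that start from one molecule, drawn from two public data sets and recomputed here, share this pattern. The sorting looks at the changing bonds and at which of them share an atom, at nothing beyond in the molecule; the members hold up to 10 non-hydrogen atoms. The reactant is an open-chain molecule that holds a secondary amine and an alkyl hydroperoxide on a two-carbon backbone. N3 is the amine nitrogen: it bears one methyl group and one hydrogen, and its third bond goes to C5. C5 is a quaternary carbon, carrying two methyl groups besides N3 and C8. C8 is a methylene carbon joined to C5 and to O4. O4 is the inner oxygen of the hydroperoxide group, with the hydroxyl group on its other bond. N3 and C8 are both bonded to C5, and O4 and C5 are both bonded to C8. At the saddle point the reacting atoms N3, C5, C8 and O4 form a ring of four atoms. The product is an isomer of the reactant, a secondary amine and a tertiary hydroperoxide: C8-N3 and C5-O4 are the new bonds, so C8 bears N3, and C5, with its two methyl groups, bears O4. Geometries from B3LYP-D3(BJ)/def2-SVP; on them electronic energies in the gas phase, barriers from the minimum at the reactant end of the path. At B3LYP/def2-SVP this step's barrier is 73.2 kcal/mol, at B3LYP-D3(BJ)/def2-SVP 73.4 kcal/mol: a move by +0.2 kcal/mol. In its class, 107 steps computed alike, the same change comes to -0.2 kcal/mol in the median and to between -0.8 kcal/mol and +0.3 kcal/mol in eight of ten: this step lies inside that span. In the median the class hardly moves, by -0.2 kcal/mol: what matters is the allowance; for a next step computed alike expect the barrier at B3LYP-D3(BJ)/def2-SVP within 0.6 kcal/mol of its barrier at B3LYP/def2-SVP plus the class's median: the sum lay that near in eight of ten or more of the steps counted. Taken as it is, this step's barrier at B3LYP/def2-SVP misses the one at B3LYP-D3(BJ)/def2-SVP by 0.2 kcal/mol; with the median added it reads 73.0 kcal/mol and misses by 0.4 kcal/mol: within the allowance; on this step the median added makes the miss larger, not smaller. This step is one of the 107 steps counted.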